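Start with what the drawing alone can vouch for: `FC(F)(F)[C@@H:3]([C@H:9](F)[CH:6]=[CH2:4])[CH:7]=[CH2:8]>>FC(F)(F)/[CH:3]=[CH:7]/[CH2:8][CH2:4]/[CH:6]=[CH:9]/F`. C3 carries the trifluoromethyl group and a vinyl group made of C7 and C8. Its neighbour C9 carries a fluorine and a vinyl group made of C6 and C4. What has to change? C4-C8 forms and C9-C3 breaks. C6-C9 rises to a double bond and C3-C7 rises to a double bond. C4-C6 drops to a single bond and C7-C8 drops to a single bond. As drawn, from left to right, this step is a Cope rearrangement. What shape does the reacting ring take? At the saddle point the reacting atoms form a ring of six atoms, in a chair.

What should such a step cost, judged from the structures alone? The forecaster reasoned from the barrier of the unsubstituted hexadiene. It expected the trifluoromethyl group and the fluorine to weaken the bond between their two carbons. The forecaster thought that both groups would also stabilise partial radical or charge character at those carbons. The forecaster concluded that the barrier should lie somewhat under the parent value.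

And the energy of the whole step? The forecaster reasoned that turning two terminal alkenes into two internal alkenes should release energy. It expected the contact between the trifluoromethyl group and the fluorine to vanish. A penalty might come from placing both groups on alkene carbons. The forecaster concluded that the step should run clearly downhill.

How high is the saddle point, and by what measure? The level is ωB97M-V/def2-TZVP//B3LYP-D3(BJ)/def2-SVP in the gas phase, the energies are given in electronic energy and a barrier is counted from the reactant at its lowest located minimum, unless something else is named. The step faces a barrier of 39.1 kcal/mol at ωB97M-V/def2-TZVP//B3LYP-D3(BJ)/def2-SVP in the gas phase, in electronic energy, above the reactant at its lowest located minimum. The blind forecast of 29.0 kcal/mol for the barrier in electronic energy above the reactant at its lowest located minimum at ωB97M-V/def2-TZVP//B3LYP-D3(BJ)/def2-SVP in the gas phase came out 10.1 kcal/mol too low.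

Is one number enough? The same saddle point can be quoted in other kinds of energy. What does the zero-point energy do? The next entry is a barrier of 38.2 kcal/mol at ωB97M-V/def2-TZVP//B3LYP-D3(BJ)/def2-SVP in the gas phase, in electronic energy with zero-point energy, above the reactant at its lowest located minimum. The enthalpy of activation is the heat needed at constant pressure to take the reactant to the saddle point, with zero-point and thermal energy included at both ends. For that quantity the calculation has a barrier of 37.6 kcal/mol at ωB97M-V/def2-TZVP//B3LYP-D3(BJ)/def2-SVP in the gas phase, in enthalpy, above the reactant at its lowest located minimum. What of free energy? The step then faces a barrier of 39.5 kcal/mol at ωB97M-V/def2-TZVP//B3LYP-D3(BJ)/def2-SVP in the gas phase, in free energy (harmonic, 1 atm), above the reactant at its lowest located minimum. And the low modes? Their treatment brings a barrier of 39.0 kcal/mol at ωB97M-V/def2-TZVP//B3LYP-D3(BJ)/def2-SVP in the gas phase, in free energy (low modes after Grimme, 1 atm), above the reactant at its lowest located minimum. What of the standard state? The harmonic treatment stands at a barrier of 39.5 kcal/mol at ωB97M-V/def2-TZVP//B3LYP-D3(BJ)/def2-SVP in the gas phase, in free energy (harmonic, 1 M), above the reactant at its lowest located minimum. The Grimme treatment stands at a barrier of 39.0 kcal/mol at ωB97M-V/def2-TZVP//B3LYP-D3(BJ)/def2-SVP in the gas phase, in free energy (low modes after Grimme, 1 M), above the reactant at its lowest located minimum.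

Where does the step lead? The calculation finds a reaction energy of -1.4 kcal/mol at ωB97M-V/def2-TZVP//B3LYP-D3(BJ)/def2-SVP in the gas phase, in electronic energy, between the minima at the two ends of the path. The geometry method alone gives a reaction energy of -2.4 kcal/mol at B3LYP-D3(BJ)/def2-SVP in the gas phase, in electronic energy, between the minima at the two ends of the path. The step also has a reaction energy of -0.6 kcal/mol at ωB97M-V/def2-TZVP//B3LYP-D3(BJ)/def2-SVP in the gas phase, in electronic energy, between the reactant and the product, each at its lowest located minimum. The blind forecast of -8.0 kcal/mol for the reaction energy in electronic energy between the reactant and the product, each at its lowest located minimum at ωB97M-V/def2-TZVP//B3LYP-D3(BJ)/def2-SVP in the gas phase came out 7.4 kcal/mol too low.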